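Note to self, reading the drawing first: `CC(C)C[C:7]([C:6]1=[C:5]([CH3:8])CCC1)=[O:3]>>CC(C)C/[C:7](=[C:6]1\CCC[C:5]1=[CH2:8])[OH:3]`. C7 is the carbonyl carbon, double-bonded to O3, and it carries the isobutyl group and the ring carbon C6. C6 is double-bonded to C5, and these two sit next to each other in a five-membered ring of carbons. C5 also bears C8, a methyl carbon, and H8 is one of the hydrogens on C8. So C8, C5, C6, C7 and O3 make an unbroken chain from the methyl group to the carbonyl oxygen. On the right of the arrow, O3 carries the former H8 as a hydroxyl group on C7, and C8 is a methylene end on C5. As drawn, H8-O3 forms and H8-C8 breaks. In the same step C8-C5 rises to a double bond, C6-C7 rises to a double bond, C5-C6 drops to a single bond and C7-O3 drops to a single bond. The step drawn here, read from left to right, is a [1,5] sigmatropic shift of hydrogen from a methyl group, cis to the carbonyl group, to the oxygen of an enone or enal, giving a dienol.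

From these structures the forecaster reasoned that the two bonds would change together in one transition state. It reasoned that the cyclic array of atoms would couple the bond changes, so the path should run in a single smooth stage. The forecaster thought that a strong carbon-hydrogen bond and a bent cyclic geometry would both push the barrier up. The forecaster judged that swapping the carbonyl for an enol would make the step uphill, which would push the transition state late.

Now the calculation's side. The level is B3LYP-D3(BJ)/def2-SVP in the gas phase, the energies are given in electronic energy and a barrier is counted from the minimum at the reactant end of the path, unless something else is named. Bond orders are Wiberg bond orders in the IAO basis and charges are IAO charges.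

For H8 between C8 and O3, at 1% of the stretch of the path in which the bonds change, the electronic energy at B3LYP-D3(BJ)/def2-SVP in the gas phase is 9.8 kcal/mol above the minimum at the reactant end of the path, with H8-O3 at 1.82 Å (bond order 0.05), H8-C8 at 1.10 Å (0.88). Where does the transition state lie? 40% of the stretch of the path in which the bonds change lies before the transition state. And H8 at that mark of the stretch? At 40% of the stretch of the path in which the bonds change, the electronic energy at B3LYP-D3(BJ)/def2-SVP in the gas phase is 29.0 kcal/mol above the minimum at the reactant end of the path, with H8-O3 at 1.23 Å (bond order 0.43), H8-C8 at 1.41 Å (0.42). The blind forecast that the transition state would be late does not hold: the two forming and breaking bonds have made 54% of their change in bond order at the transition state, on average: by that measure (under 40% early, over 60% late) it is central; where it lies on the way, in per cent of the stretch, is another measure. Do the two bonds at H8 change together or one after the other? The blind forecast that the two bonds would change together along the path is left without a verdict here. Now the shape of the path. The forecast that the path would run in one stage holds: the path has a single stage.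

How high is the climb? In the calculation there is a barrier that comes to 31.7 kcal/mol above the minimum at the reactant end of the path, in electronic energy at ωB97M-V/def2-TZVP//B3LYP-D3(BJ)/def2-SVP in the gas phase. The path itself has a barrier that comes to 29.0 kcal/mol above the minimum at the reactant end of the path, in electronic energy at B3LYP-D3(BJ)/def2-SVP in the gas phase. The blind forecast of 40.0 kcal/mol for the barrier in electronic energy above the minimum at the reactant end of the path at B3LYP-D3(BJ)/def2-SVP in the gas phase proved 11.0 kcal/mol too high.

Next stop for H8-O3 and H8-C8: at 50% of the stretch of the path in which the bonds change, the electronic energy at B3LYP-D3(BJ)/def2-SVP in the gas phase is 26.3 kcal/mol above the minimum at the reactant end of the path, with H8-O3 at 1.08 Å (bond order 0.61), H8-C8 at 1.56 Å (0.24). The point at 50% of that stretch is not the path's end: its energy stands 13.3 kcal/mol above the minimum at the product end of the path. The calculation gives a reaction energy of 13.0 kcal/mol between the minima at the two ends of the path, in electronic energy at B3LYP-D3(BJ)/def2-SVP in the gas phase.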